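In which ring of atoms do the bonds change in the reaction `C[O:2][C:4](O)(O)[CH:5](O)[OH:1]>>C[O:2][C@@H:5](O)[C:4](O)(O)[OH:1]`?

Sorted by what happens to the bonds, this step stands with steps that start from one molecule, from two public data sets, recomputed at one level, in which likewise two carbon-oxygen bonds form and two carbon-oxygen bonds break. For the class it counts which bonds change and which of them share an atom, nothing else in the molecule; no member has more than 9 non-hydrogen atoms.

The reacting atoms are C4, O1, C5 and O2, and at the saddle point they form a ring of four atoms.

What do the two carbon atoms of that ring carry in the reactant? The molecule is an open chain of two bonded carbon atoms, C4 and C5, bearing five oxygen atoms between them. C4 has no hydrogen: it bears O2 and two hydroxyl groups. C5 bears one hydrogen and two hydroxyl groups, and O1 belongs to one of these.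

What sits at the two oxygen atoms? O2 bears the methyl group, which makes it the oxygen of a methoxy group. O1 bears a hydrogen.

Which bonds change? C4-O2 breaks and C5-O1 breaks. C4-O1 forms and C5-O2 forms.

What is new in the product? C4 now bears three hydroxyl groups, O1 among them. C5 now bears the methoxy group through O2, next to its hydrogen and its one remaining hydroxyl group, and the product is drawn with a defined configuration at C5.

One level throughout, B3LYP-D3(BJ)/def2-SVP, gas phase, geometries and harmonic frequencies included; in this class one molecule passes through the saddle point; each barrier is taken from the minimum at the reactant end of the path. A barrier with zero-point energy is the electronic barrier plus the change in the energy that vibrations retain at absolute zero. A correction of -3.4 kcal/mol leads from this step's barrier of 74.6 kcal/mol in electronic energy to 71.2 kcal/mol with zero-point energy. 127 of this class's steps give a median correction of -3.4 kcal/mol; their middle four fifths span -4.2 kcal/mol to -2.8 kcal/mol; the step told here lies inside that range. With only the electronic barrier of a further step in hand: take off 3.4 kcal/mol, keep 0.8 kcal/mol as margin; at least four of five counted steps lay inside. Checked on this step itself: 71.2 kcal/mol from the rule, 71.2 kcal/mol from the calculation, a distance of 0.0 kcal/mol, inside the margin.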